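The forecaster could see the structures, the bonds that change and what was asked, but it could see no number of the calculation. The step as drawn is `c1c(C(Nc2[nH][c:1][c:7](n2)OC[CH:3]=[CH2:8])=O)c(ccc1C(=O)NC(C(C)(C)C)=O)Cl>>CC(C)(C)C(NC(c1cc(C(=O)Nc2n[c:7]3[c:1]([nH]2)[CH2:8][CH:3]CO3)c(Cl)cc1)=O)=O`. In the reactant, C7 of the imidazole ring carries the oxygen of the allyl group, the neighbouring C1 carries no hydrogen, and C8-C3 is the double bond of that group. In the product, the new bond C8-C1 closes a ring, and C8-C3 drops to a single bond. The drawing shows a six-membered ring closure by an aryl radical on an allyl group.

The forecaster reasoned that C1 bears a very reactive radical in the ring plane. It expected a weak pi bond and an unstable radical to give way to a strong new bond and a more stable alkyl radical. That gain should make the step strongly exothermic and should give a long forming bond at the transition state. The forecaster assumed that addition of such a radical to a terminal alkene would be easy without a tether. The tether was thought to add the cost. The forecaster argued that the link would have to twist for C8 to reach the radical orbital, and that this overlap would be awkward. It reasoned that the wider exterior angles of a five-membered ring would make the reach harder. Polar assistance should be small, and the distant amide and chloroarene groups should have little effect. The forecaster concluded that the barrier would exceed that of a simple intermolecular addition, and that the ring constraint would make the forming bond slightly tighter than in an unconstrained addition.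

The energies and geometries were produced by a neural network potential named OrbMol v2. For the energies, the scale is gas-phase electronic energy, from the path's first minimum. The calculation gives a barrier of 15.1 kcal/mol. The blind guess of 10.5 kcal/mol for the barrier lay 4.6 kcal/mol too low. The step as a whole comes with a reaction energy of -35.3 kcal/mol between the path's two minima. The path started from one starting conformer.

The geometries come next, beginning with the allyl double bond, which shows C8-C3 measuring 1.32 Å at the reactant end of the path, C8-C3 at 1.34 Å in the transition structure and C8-C3 at 1.49 Å at the product end of the path. The imidazole ring bond beside the reacting carbon shows C7-C1 measuring 1.46 Å in the path's first minimum, C7-C1 at 1.36 Å at the saddle point and C7-C1 at 1.36 Å at the end of the path. The new bond of the ring stands at C8-C1 at 1.49 Å at the product end of the path, and the saddle point has a C8-C1 distance of 2.39 Å at the transition state. The guess of 2.30 Å for C8-C1 proved 0.09 Å too short. The potential was trained to match ωB97M-V in def2-TZVPD.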